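Same on both sides of this step: every bond of `[CH:7](=[O:5])[N:3]1[CH2:1][CH2:4][N:2]([CH2:6][CH2:8]1)/C(=N/N=C(/c1[n+]([O-])cccc1)C)S`, along with the whole atom list and the way the atoms connect. Start and end are drawn alike, and the difference between them lies purely in how the ring is folded. The source of structures and energies is a neural network potential named OrbMol v2. The part that moves is the saturated ring, running N2-C4-C1-N3-C8-C6 with C6 bonded back to N2. The step is a piperazine ring moving out of its chair. Reading around it, N2 and N3 sit opposite each other, with the C4-C1 edge on one side and the C6-C8 edge on the other. The ring carbons C4, C1, C8 and C6 carry only hydrogens, leaving both substituents on the ring nitrogens. N3 holds the formyl group, with C7 bonded to N3 and O5 on C7. N2 holds the sulfur-bearing carbon, which leads through a chain of two nitrogens to a carbon with a methyl group and a pyridine ring. That pyridine ring has an oxygen on its nitrogen and a positive charge drawn there, and it sits far out along the chain, away from the ring atoms that fold.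

The drawing leaves several things open. What shapes does the ring take at each end of the step? Do the bonds around N2 and N3 stay in one plane or pucker as the ring folds? Does the formyl group stay in line with N3 along the way? And what does the fold cost in energy?

Start with the shapes. From the chair the ring moves to a boat-like form. The total of the bond angles around N2 reads 360° in the transition structure, against about 355° in the chair and about 360° in the boat-like form. In the chair the sum of the three bond angles at N3 is about 360°, at the saddle point 358°, in the boat-like form about 360°. The departure from flat about N3-C7 measures about 10° at the transition state.

Now the energies. Values are gas-phase electronic energy, counted from the starting minimum, except where stated. Getting over the top takes a 6.9 kcal/mol barrier in electronic energy, alongside a free energy barrier of 7.2 kcal/mol at 298 K (low modes after Grimme). The path began from a single initial conformer. The end lies 3.9 kcal/mol above the start in electronic energy. In free energy at 298 K, the end minus the start is 3.5 kcal/mol. The potential approximates ωB97M-V in def2-TZVPD. The boat-like form sits behind 3.0 kcal/mol in electronic energy for the reverse step. This is the first leg of a ring inversion; the way on to the other chair was not computed.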